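Bonds first, read off this step: `[CuH:1]<-1(<-[C]2N(C)C(C)=C(N2C)C)<-[CH:3](CO[C@H](C2=CC(C)(Nc3ccc(-c4c(OC)cccc4)cc32)C)C)=[CH2:2]1>>[Cu:1](<-[C]1N(C)C(C)=C(C)N1C)[CH2:2][CH2:3]CO[C@H](C1=CC(C)(C)Nc2ccc(cc21)-c1ccccc1OC)C`. As the drawing has it, C3-H1 forms while Cu1-H1 and Cu1-C3 break. The step is the shift of a hydride from copper to the inner carbon of a bound alkene. An arrow in the drawing marks a ligand atom that lends electrons to the metal, and arrows from neighbouring carbons stand for one side-on hold. At the start Cu1 holds a tetramethyl imidazolylidene carbene. Besides that carbene, Cu1 holds H1 and the alkene C2-C3. C2 is the end carbon of the alkene and C3 the inner one, and C3 carries an ether chain that finishes in a fused ring system with a ring nitrogen and a methoxyphenyl group. Cu1 keeps C2 throughout the step. The source of both energies and geometries is OrbMol v2, a neural network potential; it was trained to reproduce ωB97M-V/def2-TZVPD, and a small network, taught at that level on copper hydride insertions that leave copper on the inner carbon and on like steps at other metals, but on none that leave copper on the end carbon, corrected both geometries and energies.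

Now the open questions. Which way round does the alkene add, and who decided that? The drawing fixed the direction of addition, the calculation did not find it, and the direction that puts Cu1 on C3 is not part of this account. Did anything else on this molecule get a turn? No other reactive group of the molecule was tried. What about the stages before and after this one? The earlier and later steps of the cycle were left out. Which spin state are we on? The complex was computed as a singlet throughout.

On to the shape. How far has the hydrogen travelled from copper by the saddle? In the starting form Cu1-H1 is 1.56 Å, at the top of the barrier 1.61 Å. And how far along is its new bond? At the top of the barrier C3-H1 comes to 1.61 Å. Has copper started to let go of C3? Cu1-C3 is 2.03 Å both in the starting form and at the top of the barrier. What is the alkene doing meanwhile? C3-C2 goes from 1.39 Å in the starting form to 1.45 Å at the top of the barrier. In the final form, Cu1 holds C2 and the carbene, and the former H1 sits on C3. Bond lengths at the end are left out, as too few were checked.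

Values are gas-phase electronic energy, counted from the starting form. The path runs over a saddle point 11.3 kcal/mol above the start. The barrier belongs to one starting conformer. Counted from the start, the final form is 21.4 kcal/mol lower. The profile also carries a return barrier of 32.7 kcal/mol. Zero-point energy is not part of the electronic energies, while a hydrogen moves in this step.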